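Start with the drawing and ask what sits on the atoms that react: `C[N+:3](=[CH2:2])[N-:5]C(=O)C(F)(F)F.CN(C)[CH:1]=[CH2:6]>>CN(C)[C@H:1]1[CH2:2][N:3](C)[N:5](C(=O)C(F)(F)F)[CH2:6]1`. As drawn, from left to right, this step is a 1,3-dipolar cycloaddition of an azomethine imine to an alkene. Which atoms of the azomethine imine take part? Three, in a row: C2, N3 and N5. C2 is a methylene end with two hydrogens, joined by a double bond to N3. N3 carries a methyl group and the formal positive charge. N5, singly bonded to N3, carries the formal negative charge and a trifluoroacetyl group, attached through its carbonyl carbon. And the alkene? Its two ends differ: C1 has one hydrogen and a dimethylamino group, bonded through nitrogen, while C6 is a methylene end with two hydrogens. Which bonds change? Two bonds form: C2-C1 and N5-C6. C2-N3 drops to a single bond, and C1-C6 drops to a single bond. What is new in the product? A five-membered ring runs through C1, C2, N3, N5 and C6, with its two nitrogens adjacent. N3 and N5 are both neutral as drawn. C1 now bears a hydrogen, the dimethylamino group, C2 and C6, and the drawing gives it a defined configuration. C6 now bears N5, and N5 bears C6, N3 and the acyl carbon. Electronic energies in the gas phase, barriers from the separated molecules; both levels on geometries from B3LYP-D3(BJ)/def2-SVP. At B3LYP/def2-SVP this step's barrier is 20.8 kcal/mol, at B3LYP-D3(BJ)/def2-SVP 11.6 kcal/mol: a move by -9.2 kcal/mol. The moves of 339 steps computed alike in its class have the median -9.6 kcal/mol; eight of ten moves range from -10.8 kcal/mol to -8.3 kcal/mol: this step lies inside that span. For a next step computed alike, put the B3LYP-D3(BJ)/def2-SVP barrier at the B3LYP/def2-SVP barrier plus the class's median, allowance 1.3 kcal/mol: the sum lay that near in eight of ten or more of the steps counted. Taken as it is, this step's barrier at B3LYP/def2-SVP misses the one at B3LYP-D3(BJ)/def2-SVP by 9.2 kcal/mol; once the median is added the distance is 0.4 kcal/mol (the sum: 11.2 kcal/mol): within the allowance. The 339 steps counted include this step.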